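`C=[CH:5][O:8][C:2](=C)[N:7](C)O`

Which bonds have to be made and broken here, between N7, C5, O8 and C2? You can read them off the reaction: `C=[CH:5][O:8][C:2](=C)[N:7](C)O>>C=[CH:5][N:7](C)O.C=[C:2]=[O:8]`. The bonds that change in this step: a carbon-nitrogen bond forms, a carbon-nitrogen bond breaks, a carbon-oxygen bond breaks and a carbon-oxygen single bond becomes a double bond; the members of its class, steps that start from one molecule, drawn from two public data sets and recomputed here, share this pattern. The sorting looks at the changing bonds and at which of them share an atom, at nothing beyond in the molecule; the members hold up to 10 non-hydrogen atoms.

Now look at the one molecule you start from, `C=[CH:5][O:8][C:2](=C)[N:7](C)O`. What is it? A chain with O8 as its link. On one side of O8 stands C5, which bears one hydrogen and a double bond to a methylene end, so C5 is the inner carbon of a vinyl group. On the other side stands C2, which carries its own methylene end by a double bond and N7 by a single bond. And what does N7 carry besides C2? A methyl group and a hydroxyl group.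

What happens at these atoms? N7-C5 forms. C5-O8 breaks, and N7-C2 breaks in the same step. C2-O8 rises to a double bond. How are the reacting atoms joined at the saddle point? N7, C5, O8 and C2 form a ring of four atoms there.

What is new in the products? You get `C=[CH:5][N:7](C)O`, with C5 on N7 and so a vinyl group on nitrogen, and the ketene `C=[C:2]=[O:8]`, where C2 has two double bonds, one to O8 and one to its methylene end, and O8 bears C2 alone.

The two barriers told here count from the minimum at the reactant end of the path; in this class one molecule passes through the saddle point; all at B3LYP-D3(BJ)/def2-SVP in the gas phase, the geometries and harmonic frequencies too. The zero-point energy is the vibrational energy left at absolute zero; the saddle point's share less the starting point's is added to the electronic barrier. This step's barrier goes from 48.9 kcal/mol in electronic energy to 47.4 kcal/mol with zero-point energy: by -1.5 kcal/mol. 123 steps of the class are counted: their median correction is -1.9 kcal/mol, and four of five run from -2.9 kcal/mol to -1.2 kcal/mol; this step's correction lies inside that range. An estimate for a further step of the class: its electronic barrier with 1.9 kcal/mol taken off, give or take 1.0 kcal/mol; at least four counted steps in five bear that out. Here: 47.0 kcal/mol with the median correction, 47.4 kcal/mol by the calculation: 0.4 kcal/mol apart, inside the margin.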